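`C/[N+:2]([O-:9])=[CH:1]/C#N.C1CC[C:5](=[S:3])CC1`

The ring to keep in view has five atoms, C1, N2, O9, C5 and S3, labelled in `C/[N+:2]([O-:9])=[CH:1]/C#N.C1CC[C:5](=[S:3])CC1>>C[N:2]1[O:9][C:5]2(CCCCC2)[S:3][C@H:1]1C#N`. The step drawn here, read from left to right, is a 1,3-dipolar cycloaddition of a nitrone to a thiocarbonyl group.

Left side, one molecule at a time. In `C/[N+:2]([O-:9])=[CH:1]/C#N`, N2 carries the methyl group and a formal positive charge, O9 is bonded to N2 and carries a formal negative charge, and C1 holds the cyano group and one hydrogen. C1-N2 is drawn double. So C1 and O9 are the two ends of the nitrone unit, with N2 between them. In `C1CC[C:5](=[S:3])CC1`, C5 belongs to a six-membered carbon ring and S3 is double bonded to C5, with no formal charge on either atom. These two atoms make up the thiocarbonyl group.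

Right side: going round the new ring, the order is N2, O9, C5, S3, C1, and back to N2. Two bonds form, C1-S3 and O9-C5, and each joins an atom of one molecule to an atom of the other. C1-N2 drops to a single bond. S3-C5 drops to a single bond as well. The drawing carries no formal charges on N2 and O9 on this side. N2 keeps its methyl group. C1 keeps the cyano group and its hydrogen, and it is a stereocentre in the drawn ring. C5 is a spiro centre, shared by the six-membered ring and the new ring.

Conventions for rereading these notes. The bond orders are of Wiberg's kind, in the IAO basis. Unless the sentence names something else, read every energy as electronic energy at B3LYP-D3(BJ)/def2-SVP in the gas phase and every barrier as measured from the complex of the two partners.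

On the path, the atoms to watch are C1 and S3, and O9 and C5. At 26% of the stretch of the path in which the bonds change, the electronic energy at B3LYP-D3(BJ)/def2-SVP in the gas phase is 4.5 kcal/mol above the complex of the two partners, with C1-S3 at 2.82 Å (bond order 0.10), O9-C5 at 2.33 Å (0.14).

Where does the transition state lie? The transition state comes at 52% of the stretch of the path in which the bonds change.

How far have the two forming bonds come there? The two forming bonds have made 36% of their change in bond order at the transition state, on average: by that measure (under 40% early, over 60% late) it is early; where it lies on the way, in per cent of the stretch, is another measure.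

How high is the barrier? In the calculation, the step has a 6.9 kcal/mol barrier at B3LYP-D3(BJ)/def2-SVP in the gas phase, in electronic energy, above the complex of the two partners, alongside an 8.8 kcal/mol barrier at ωB97M-V/def2-TZVP//B3LYP-D3(BJ)/def2-SVP in the gas phase, in electronic energy, above the complex of the two partners.

The path has a single stage.

Back to C1-S3 and O9-C5 on the far side of the saddle point. At 75% of the stretch of the path in which the bonds change, the electronic energy at B3LYP-D3(BJ)/def2-SVP in the gas phase is 1.9 kcal/mol above the complex of the two partners, with C1-S3 at 2.28 Å (bond order 0.58), O9-C5 at 1.71 Å (0.69). The point at 75% of that stretch is not the path's end: its energy stands 15.2 kcal/mol above the minimum at the product end of the path. The calculation gives a reaction energy of -13.3 kcal/mol at B3LYP-D3(BJ)/def2-SVP in the gas phase, in electronic energy, between the minima at the two ends of the path.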